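Start with the ring of six atoms in which the bonds change, and draw it from the fluoro member: `F[C:8]([CH:5]=[CH2:4])=[CH2:3].C[C:2]#[C:6]C#N>>C[C:2]1=[C:6](C#N)[CH2:4][CH:5]=[C:8](F)[CH2:3]1`. Walk round it and you meet C3, C8, C5, C4, C6 and C2. Which bonds form? Two of them, C4-C6 and C3-C2. What happens to the rest of the ring? C4-C5 drops to a single bond, C8-C3 drops to a single bond, and C5-C8 rises to a double bond. C6-C2 is drawn triple in `C[C:2]#[C:6]C#N` and double in the product. Does any bond break outright? Nowhere in the drawing. The product, `C[C:2]1=[C:6](C#N)[CH2:4][CH:5]=[C:8](F)[CH2:3]1`, is a six-membered ring with its double bonds at C5-C8 and C6-C2.

What differs from member to member? One group, the one on C8. The other reactant stays unchanged, with a methyl group on C2 and a cyano group on C6. C8 takes no new bond itself; it stands next to C3, which does. With a methoxy group in that place, the diene reads `C=CC(=C)OC`.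

Now sort the seven by the atom that ties the group to C8. Carbon does it in four: ethyl, propyl, trifluoromethyl and 4-fluorophenyl. A halogen does it in two, fluoro and bromo. Oxygen does it in one, methoxy. Among the carbon-bound groups, ethyl and propyl are open chains, the 4-fluorophenyl group carries a ring of its own, and the trifluoromethyl group carries three fluorine atoms on its carbon. That gives you seven members and two open questions. How high is each barrier? And which other quantity changes along with it?

Begin with the climb. What follows is electronic energy at ωB97M-V/def2-TZVP on geometries from B3LYP-D3(BJ)/def2-SVP in the gas phase, with each barrier counted from the separated molecules, wherever nothing else is named. Take the members in pairs. In the calculation, the barrier in electronic energy above the separated molecules at ωB97M-V/def2-TZVP//B3LYP-D3(BJ)/def2-SVP in the gas phase for the fluoro member, 23.8 kcal/mol, is higher than that for the propyl member, 21.9 kcal/mol. Computed for the next pair, the barrier in electronic energy above the separated molecules at ωB97M-V/def2-TZVP//B3LYP-D3(BJ)/def2-SVP in the gas phase for the 4-fluorophenyl member, 21.3 kcal/mol, is lower than that for the methoxy member, 24.2 kcal/mol. Turn to the ethyl and bromo members, where the barrier in electronic energy above the separated molecules at ωB97M-V/def2-TZVP//B3LYP-D3(BJ)/def2-SVP in the gas phase for the ethyl member, 22.4 kcal/mol, and that for the bromo member, 22.7 kcal/mol, are about the same. That leaves a barrier for the trifluoromethyl member of 21.7 kcal/mol in electronic energy above the separated molecules at ωB97M-V/def2-TZVP//B3LYP-D3(BJ)/def2-SVP in the gas phase. Across all seven, the calculation finds a range of 2.9 kcal/mol between the lowest and the highest value of the barrier in electronic energy above the separated molecules at ωB97M-V/def2-TZVP//B3LYP-D3(BJ)/def2-SVP in the gas phase in the series.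

Now step inside the transition state. The charges are IAO charges and the bond orders are of Wiberg's kind, in the IAO basis, at B3LYP-D3(BJ)/def2-SVP. The transition state is early in all seven members. Which of the two new bonds has come further in the methoxy member? C4-C6 at the transition state of the methoxy member, 2.49 Å, is longer than C3-C2, 2.12 Å. At the transition state of the methoxy member, C4-C6 is less advanced than C3-C2. Take the same question to the 4-fluorophenyl member. C4-C6 at the transition state of the 4-fluorophenyl member, 2.50 Å, is longer than C3-C2, 2.14 Å. C3-C2 is further along than C4-C6 at the transition state of the 4-fluorophenyl member.

Next, a quantity you can read for every member: the charge on C3, the ring atom beside C8. Start with a charge of -0.31 e on C3 at the transition state of the fluoro member and a charge of -0.27 e on C3 at the transition state of the propyl member. Beside those stand a charge of -0.33 e on C3 at the transition state of the methoxy member and a charge of -0.26 e on C3 at the transition state of the 4-fluorophenyl member. Then come a charge of -0.27 e on C3 at the transition state of the ethyl member and a charge of -0.27 e on C3 at the transition state of the bromo member. There remains a charge of -0.24 e on C3 at the transition state of the trifluoromethyl member. Does the charge on C3 at the transition state go along with the barrier here? Among the seven members, in every pair that differs in both, the lower barrier in electronic energy above the separated molecules at ωB97M-V/def2-TZVP//B3LYP-D3(BJ)/def2-SVP in the gas phase goes with the less negative charge on C3 at the transition state; in two further pairs the barrier differs though that charge does not.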